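`C1C[N+:2]([O-:7])=[CH:4]C1.C[C:8](C)=[CH:9][N+](=O)[O-]`

What does it do to this cycloaddition when the nitro group on C9 of the alkene is swapped for a trifluoroacetyl group?

A fair question, and its first part needs only the drawing, so let us begin there. The nitro member runs as `C1C[N+:2]([O-:7])=[CH:4]C1.C[C:8](C)=[CH:9][N+](=O)[O-]>>C[C:8]1(C)[O:7][N:2]2CCC[C@@H:4]2[C@H:9]1[N+](=O)[O-]`. The trifluoroacetyl member takes the alkene `C[C:8](C)=[CH:9]C(=O)C(F)(F)F` in place of the nitro alkene, and everything else stays as drawn. Both members share the cyclic partner `[O-:7][N+:2]1=[CH:4]CCC1`, where O7 sits on N2 and C4 is double-bonded to N2. On the alkene, C8 carries two methyl groups, while C9 carries one hydrogen and the group we are changing. Two bonds form, C4-C9 and O7-C8. C4-N2 drops to a single bond, and C9-C8 drops to a single bond. In the product the chain C8, O7, N2, C4, C9 closes on itself as a new ring. The changed group therefore sits directly on C9, an atom that gains a bond.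

Now, what might one foresee from these structures alone? The forecaster reasoned that the methyl groups on C8 would weigh the same in both members, and it concluded that the comparison would come down to the group on C9. The forecaster judged the nitro group to be the stronger acceptor. It expected that group to spread the negative charge developing at C9 over its two oxygens. The forecaster thought the trifluoroacetyl group would need to stay coplanar with the alkene to conjugate, and it expected this arrangement to cost some energy. The forecaster concluded that the nitro member would have the lower barrier, and it guessed a figure for the gap.

Energies are given in electronic energy at ωB97M-V/def2-TZVP//B3LYP-D3(BJ)/def2-SVP in the gas phase and a barrier is counted from the separated molecules, unless something else is named. Each member's transition state is the exo one; the endo paths are not compared here. Now the barriers themselves: the blind forecast that the nitro member would have the lower barrier does not hold: the barrier in electronic energy above the separated molecules at ωB97M-V/def2-TZVP//B3LYP-D3(BJ)/def2-SVP in the gas phase for the trifluoroacetyl member, 3.2 kcal/mol, is lower than that for the nitro member, 4.9 kcal/mol. As for the size of the gap, the blind forecast of 2.0 kcal/mol for the gap by which the nitro member would lie below the other, both barriers taken in electronic energy above the separated molecules at ωB97M-V/def2-TZVP//B3LYP-D3(BJ)/def2-SVP in the gas phase, came out 3.7 kcal/mol too large. In the calculation, the barrier in electronic energy above the separated molecules at ωB97M-V/def2-TZVP//B3LYP-D3(BJ)/def2-SVP in the gas phase of the nitro member lies 1.7 kcal/mol above that of the trifluoroacetyl member.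

So what can we see at the two transition states? A word on the measure comes first: bond orders are Wiberg bond orders in the IAO basis, at B3LYP-D3(BJ)/def2-SVP. Let us take the bonds one at a time, beginning at the atom we changed. The bond that C9 makes is C4-C9. C4-C9 at the transition state of the trifluoroacetyl member, 2.31 Å, is longer than that bond at the transition state of the nitro member, 2.19 Å. The partner bond, at the other end of the alkene, is O7-C8. O7-C8 at the transition state of the trifluoroacetyl member, 1.79 Å, is shorter than that bond at the transition state of the nitro member, 1.91 Å. Within the trifluoroacetyl member, at the transition state of the trifluoroacetyl member, C4-C9 is less advanced than O7-C8.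

How evenly do the two bonds change? The synchronicity at the transition state of the trifluoroacetyl member, 0.69, is smaller than that at the transition state of the nitro member, 0.84. Next, take the overall progress of the forming bonds. The mean share of their change in bond order that the two forming bonds have made at the transition state of the trifluoroacetyl member, 44%, and that at the transition state of the nitro member, 44%, are about the same. On the position along the path, the transition state is central in both members. And where does the step end? The reaction energy in electronic energy between the separate, relaxed molecules of the two sides at ωB97M-V/def2-TZVP//B3LYP-D3(BJ)/def2-SVP in the gas phase for the nitro member, -36.3 kcal/mol, is lower than that for the trifluoroacetyl member, -31.8 kcal/mol. A second look at the barriers belongs here: the barrier in electronic energy above the separated molecules at B3LYP-D3(BJ)/def2-SVP in the gas phase for the trifluoroacetyl member, 0.0 kcal/mol, and that for the nitro member, 0.9 kcal/mol, are about the same.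

Which forming distance goes along with the barrier in this pair?

In this pair the lower barrier in electronic energy above the separated molecules at ωB97M-V/def2-TZVP//B3LYP-D3(BJ)/def2-SVP in the gas phase goes with the shorter O7-C8 distance at the transition state.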